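Which of the two new ring bonds has come further at the transition state of this step?

The reaction as drawn is `CC[N:7]=[N+:6]=[N-:5].C[C:4]#[C:3]C1OCCO1>>CC[n:7]1[n:6][n:5][c:3](C2OCCO2)[c:4]1C`.

As drawn, from left to right, this step is a 1,3-dipolar cycloaddition of an azide to an alkyne.

Partner A is `CC[N:7]=[N+:6]=[N-:5]`, which bears N5, N6 and N7, and partner B is `C[C:4]#[C:3]C1OCCO1`, which bears C3 and C4.

What must change? Two bonds form, N7-C4 and N5-C3, and they close a ring of five atoms. Which groups stand at the reacting atoms? The ethyl group sits on N7, while N5 is the bare end of the nitrogen chain and carries no group. The methyl group sits on C4, and C3 carries the five-membered ring with two oxygen atoms. In the product, the ethyl and methyl groups stand on adjacent ring atoms.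

Does the path stop at an intermediate on the way? Along the path the bonds change in one stage.

How close have the reacting atoms come at the saddle point? The optimised structure has 2.24 Å for N7-C4 and 2.16 Å for N5-C3 at the transition state.

How much of each new bond exists there? By bond order is meant the Wiberg bond order in the IAO basis, by charge the IAO charge, at B3LYP-D3(BJ)/def2-SVP. The saddle point has an N7-C4 bond order of 0.25 at the transition state and an N5-C3 bond order of 0.29. In terms of progress, N7-C4 stands at 20% of its change in bond order, and N5-C3 stands at 22% of its change in bond order. This settles the opening question: N5-C3 and N7-C4 are about equally far along at the transition state. The calculation also finds a synchronicity of 0.95 at the transition state.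

What has become of the bonds already present in the two chains? The same structure has an N7-N6 bond order of 1.46 at the transition state, an N6-N5 bond order of 2.11 and a C4-C3 bond order of 2.48.

Where does this point lie between the two ends of the path? The two forming bonds have made 21% of their change in bond order on average, and this is an early transition state.

Does charge pass between the partners on the way there? The saddle point carries a net charge of -0.01 e on partner A at the transition state and a net charge of 0.01 e on partner B at the transition state.

How high is the climb to this point? Here the level is ωB97X-D/def2-SVP//B3LYP-D3(BJ)/def2-SVP in the gas phase, energies are told in electronic energy and a barrier is measured from the complex of the two partners, save where something else is named. The calculation gives a barrier that comes to 25.4 kcal/mol above the complex of the two partners, in electronic energy at ωB97X-D/def2-SVP//B3LYP-D3(BJ)/def2-SVP in the gas phase.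

And where does the step end? Its balance is a reaction energy that comes to -77.4 kcal/mol between the minima at the two ends of the path, in electronic energy at ωB97X-D/def2-SVP//B3LYP-D3(BJ)/def2-SVP in the gas phase. This step's reaction energy is better taken from ωB97M-V/def2-TZVP, which on the same geometries gives -72.5 kcal/mol.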